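Of the bonds to be made and broken in `C1CC([C:4]#[N+:8][N-:1][CH:2]=[CH2:7])C1>>C1CC([C:4]2=[N:8][N:1]=[CH:2][CH2:7]2)C1`, one is made outright, C4-C7, and none is broken outright. As drawn, from left to right, this step is a 1,5-electrocyclisation of an N-vinyl nitrile imine. The reactant holds an open chain of five heavy atoms, C4, N8, N1, C2 and C7, and the two ends of that chain are the atoms that have to meet. C4 carries the cyclobutyl group and no hydrogen, and a triple bond links it to N8. N8 bears the formal positive charge and N1 the formal negative charge; neither nitrogen carries a hydrogen. A single bond joins N1 to C2. C2 carries one hydrogen and is doubly bonded to C7, a methylene end with two hydrogens. The cyclobutyl group is a four-membered carbocycle, and none of its bonds stands among those that change; it hangs on C4 in both structures. Along the chain, three bonds change as drawn. C2-C7 drops to a single bond. N1-C2 rises to a double bond. C4-N8, triple in the reactant, is double in the product. N1-N8 is drawn as a single bond on both sides. What is new in the product is a five-membered ring, closed by the new bond C4-C7, with the two nitrogens adjacent in it and no formal charge left on either; C7 is now a ring methylene, and C4 bears the cyclobutyl group. Counted from the reactant at its lowest located minimum: electronic energies, gas phase, geometries from B3LYP-D3(BJ)/def2-SVP throughout. 18.1 kcal/mol at M06-2X/def2-TZVP, 14.2 kcal/mol at ωB97M-V/def2-TZVP: this step's barrier moves by -3.9 kcal/mol between the two. Among the 100 steps of its class computed alike the median move is -4.1 kcal/mol; between -5.1 kcal/mol and -3.7 kcal/mol lie eight of ten: this step lies inside that span. What to allow for on a next step of this class computed alike: 1.0 kcal/mol around the barrier at M06-2X/def2-TZVP with the class's median added, as in eight of ten or more of these steps. On this step itself 18.1 kcal/mol with the median added gives 14.0 kcal/mol, 0.2 kcal/mol from the 14.2 kcal/mol at ωB97M-V/def2-TZVP: within that allowance; with nothing added the two barriers lie 3.9 kcal/mol apart; this step is itself among the 100 steps counted.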